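Take a look at the reactant, `C[CH:1]([NH:7]O)[CH:6](N)N`. What sits on the two reacting carbons? C1 carries a methyl group and the hydroxylamino nitrogen N7, and its neighbour C6 carries two amino groups and the hydrogen H6. Now compare the product you are heading for, `C[CH2:1][C:6](N)(N)[NH:7]O`. Here the former H6 stands on C1, and N7 stands on C6. Which bonds have to change? C1-N7 and C6-H6 break, while C1-H6 and C6-N7 form, and the reacting atoms make a ring of four atoms at the transition state. One word on terms: by bond order is meant the Wiberg bond order in the IAO basis, by charge the IAO charge.

What would you forecast from the drawing alone? The forecaster reasoned that both groups must bridge the same carbon-carbon bond at once, and it expected a costly exchange. It thought that the two amino groups on C6 should ease the loss of H6 as a hydride-like unit. It expected the heavier nitrogen to bridge less easily and to leave C1 with some delay. The forecaster concluded that C6-H6 would be further along than C1-N7 at the transition state. It also guessed a length for each of these two bonds and a height for the barrier.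

What does the calculation find? In the reactant you have a C6-H6 distance of 1.11 Å at the reactant end of the path and a C1-N7 distance of 1.47 Å. At the saddle point the optimised structure has 1.56 Å for C1-H6 and 2.50 Å for C6-N7 and 1.76 Å for C6-H6 and 2.11 Å for C1-N7 at the transition state, with a single imaginary frequency of 926i cm-1. Start with the carbon-hydrogen bond on C6: the blind forecast of 1.40 Å for C6-H6 at the transition state was 0.36 Å too short. For the bond from C1 to the nitrogen, the forecast of 1.85 Å for C1-N7 was 0.26 Å too short.

How far has each breaking bond come? C6-H6 stands at 77% of its change in bond order, and C1-N7 stands at 62% of its change in bond order. The blind forecast that C6-H6 would be further along than C1-N7 at the transition state has the numbers leaning in its favour: they put C6-H6 ahead, though not by enough on every measure for a firm call. And the forming bonds? C1-H6 stands at 40% of its change in bond order at the transition state, and C6-N7 stands at 1% of its change in bond order. Where between reactant and product do you stand? The four forming and breaking bonds have made 45% of their change in bond order on average, and the saddle point is central. And the sequence? Along the path the bonds change in one stage, and along the path C6-N7 lags behind C6-H6.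

How high is the climb? You need the convention here: unless something else is named, an energy here is an electronic energy at B3LYP-D3(BJ)/def2-SVP in the gas phase, and a barrier is counted from the minimum at the reactant end of the path. On that footing the calculation arrives at a barrier in electronic energy above the minimum at the reactant end of the path at B3LYP-D3(BJ)/def2-SVP in the gas phase that comes to 92.3 kcal/mol. The blind forecast of 55.0 kcal/mol for the barrier in electronic energy above the minimum at the reactant end of the path at B3LYP-D3(BJ)/def2-SVP in the gas phase was 37.3 kcal/mol too low. And where does the step end? It finishes with a reaction energy in electronic energy between the minima at the two ends of the path at B3LYP-D3(BJ)/def2-SVP in the gas phase that comes to -5.6 kcal/mol.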